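Start with what is drawn. Partner A is `COC(=O)[C:8](C)=[N+:4]=[N-:3]`, which bears N3, N4 and C8, and partner B is `[CH:5]1=[CH:6]C1`, which bears C5 and C6. C8 carries a methyl group and a methyl ester group and is joined to N4, which is joined to the terminal N3. C5 and C6 share the double bond of a three-membered ring whose third member is a methylene group, and each bears one hydrogen.

Which bonds must change? C8-C6 forms and N3-C5 forms. The product then holds a five-membered ring that shares the C5 and C6 edge with the three-membered ring. C6-C5 drops to a single bond, and so does C8-N4.

What would one expect from the structures alone? The forecaster reasoned that the ester group pulls electron density out of the diazo unit and makes C8 its more reactive end. It thought the terminal nitrogen would engage late. The alkene was thought to be an eager partner with a raised pi bond, so the forecaster expected the contact of C8 with the alkene to count most. C8-C6 should then be clearly further along than N3-C5, with the carbon-carbon distance expected to be the shorter of the two. The forecaster concluded that the barrier from the complex should be among the low ones for this class.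

How does the saddle point look? The reacting atoms form a ring of five atoms, with the ester carbonyl group s-trans to the C8-N4 bond, and the optimised structure has 2.29 Å for C8-C6 and 2.31 Å for N3-C5 at the transition state. On the carbon-carbon distance, the forecast of 2.25 Å for C8-C6 came out 0.04 Å too short, which counts as a hit. The forecast of 2.55 Å for N3-C5 came out 0.24 Å too long.

How far has each bond come? A convention is needed here: bond orders are Wiberg bond orders in the IAO basis and charges are IAO charges, at B3LYP-D3(BJ)/def2-SVP. The bond order of C8-C6 at the transition state, 0.27, and that of N3-C5, 0.26, are about the same. As to the ranking of the two, the blind forecast that C8-C6 would be further along than N3-C5 at the transition state stays open: the calculation does not settle it.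

Where between the two ends does this point lie? The two forming bonds have made 26% of their change in bond order on average at the transition state, and this is an early transition state. The path has a single stage.

What does it cost to bend each partner into shape? Energies now enter: unless something else is named, an energy here is an electronic energy with zero-point energy at ωB97M-V/def2-TZVP on geometries from B3LYP-D3(BJ)/def2-SVP in the gas phase, and a barrier is counted from the complex of the two partners. The 15.4 kcal/mol of electronic energy to distort partner A, the 6.1 kcal/mol of electronic energy to distort partner B and the electronic interaction energy of -15.0 kcal/mol between them add up to the barrier of 6.5 kcal/mol in electronic energy above the separated molecules at B3LYP-D3(BJ)/def2-SVP in the gas phase.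

How high is the climb from the complex? The calculation gives a barrier in electronic energy with zero-point energy above the complex of the two partners at ωB97M-V/def2-TZVP//B3LYP-D3(BJ)/def2-SVP in the gas phase that comes to 15.1 kcal/mol. For that height, the blind forecast of 10.0 kcal/mol for the barrier in electronic energy with zero-point energy above the complex of the two partners at ωB97M-V/def2-TZVP//B3LYP-D3(BJ)/def2-SVP in the gas phase came out 5.1 kcal/mol too low.

Where does the step end? The ring closure finishes with a -50.7 kcal/mol reaction energy in electronic energy with zero-point energy between the minima at the two ends of the path at ωB97M-V/def2-TZVP//B3LYP-D3(BJ)/def2-SVP in the gas phase.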